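Notes to self, for rereading later. Start at the reactant end of the path, where every bond still stands as drawn on the left: `c1c[c:9]2[c:5]([cH:3][cH:4]1)[CH2:7][C@H:6]2C1CC1>>c1c/[c:9](=[CH:6]\C2CC2)[c:5](=[CH2:7])[cH:3][cH:4]1`.

The step drawn here, read from left to right, is an electrocyclic ring opening of a cyclobutene.

The left-hand molecule is a benzene ring fused to a four-membered ring, and the four-membered ring carries a cyclopropyl group, itself a three-membered ring. Now walk the labels. C9 and C5 are the two fusion carbons, bonded to each other and both part of the benzene ring. C5 holds C7, a methylene carbon with two hydrogens. C7 is bonded to C6, and C6 closes back onto C9. C6 carries one hydrogen and the cyclopropyl group, and it is a stereocentre as drawn. So the one substituent of the step stands directly on a reacting atom, C6, while C7 at the other end of the same bond bears hydrogens alone. Next to C5 in the benzene ring comes C3, then C4, each with one hydrogen. Two unlabelled ring carbons link C4 back to C9.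

Now the changes, reading left to right. One bond breaks: C7-C6, which lies opposite C9-C5 in the four-membered ring. No bond forms between atoms that were apart in the reactant; everything else is a change of order along bonds already there. C7-C5 rises to a double bond. C9-C6 rises to a double bond. C9-C5 drops to a single bond. Inside the ring, C5-C3 drops to a single bond and C4-C3 rises to a double bond.

The right-hand molecule keeps one six-membered ring and the cyclopropyl group, and the four-membered ring is gone. In it, C7 is a methylene end on C5. C6 is an alkene carbon on C9, still holding its hydrogen and the cyclopropyl group. The bonds of the cyclopropyl group stay as they were. What I want to pin down is where along this change the saddle point stands, read on the breaking bond C7-C6.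

How far a bond has come means the share that it has made of its change in Wiberg bond order between the path's two ends; energies are electronic, at B3LYP-D3(BJ)/def2-SVP, in the gas phase, counted from the minimum at the reactant end of the path.

36.9 kcal/mol up to the saddle point, +12.4 kcal/mol from end to end of the path.

The saddle point has C7-C6 at 2.29 Å (bond order 0.57).

There the breaking bond has come 48% of its way; in its class, 210 steps computed alike, the median is 45% and eight of ten lie between 41% and 49%: this step lies at the upper edge of that span, within a point of its end.

Halved at the median of their reaction energies, -9.5 kcal/mol, these steps show a median of 46% at the saddle points of the more downhill half and of 43% in the other half: 3 points apart, the more downhill half the further along, but step by step no tie bears it out (a correlation of +0.08 between reaction energy and progress): in this class the two halves do not part clearly; this step is of the less downhill half.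

Beside two other classes computed alike, from the most downhill on, each with its median reaction energy and the median of how far the bonds have come at its saddle points: a Curtius rearrangement, 165 steps: -47.7 kcal/mol, 35%; a 1,3-dipolar cycloaddition of a nitrone to an alkene, 415 steps: -20.9 kcal/mol, 39%; this step's class, 210 steps: -9.5 kcal/mol, 45%.

Eight of ten or more of the steps of this step's class keep within 4 points of its median; allow for as much on a next step of the class. At the more reliable ωB97M-V/def2-TZVP the median reaction energy for the Curtius rearrangement would be about -56 kcal/mol in place of -47.7 kcal/mol.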